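`C=[CH:8][CH2:9][C@@:6](N)(O)[NH:3]C`

Look at C6-N3 in `C=[CH:8][CH2:9][C@@:6](N)(O)[NH:3][CH3:4]`. C6 is a carbon with four different neighbours: an amino group, a hydroxyl group, the methylamino nitrogen N3 and the methylene carbon C9. C9 in turn holds the vinyl carbon C8. What has to be known before anything is claimed about this molecule? Which bonds differ between the two sides of the first step. In step 1 N3-C8 forms and C9-C8 and C6-N3 break.

What does that leave? The product side holds two molecules, `[CH2:9]=[C:6](N)O` and `C=[CH:8][NH:3][CH3:4]`. In `C=[CH:8][NH:3][CH3:4]` the nitrogen N3 carries its methyl group, its hydrogen and now the vinyl carbon C8, so the vinyl group has exchanged a carbon neighbour for a nitrogen one. In `[CH2:9]=[C:6](N)O` C6 keeps the amino and hydroxyl groups, and C6-C9 rises to a double bond. C6 is drawn as a stereocentre in the reactant and carries no such mark in the product. One bond forms and two break, and one molecule has become two. At the saddle point the reacting atoms N3, C8, C9 and C6 form a ring of four atoms.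

How high does that saddle point stand, and by whose reckoning? A barrier counts from the side before its step, each molecule optimised on its own, and stands, like every energy here, at B3LYP-D3/TZVP in the gas phase; all are electronic energies, without zero-point or thermal corrections. From the RGD1 data set come the energies, at B3LYP-D3/TZVP; from us the bond orders and charges, at B3LYP-D3(BJ)/def2-SVP on its geometries; the set tied each saddle point to its reaction by a trained classifier and reports no path followed from any of them at a DFT level. For the climb the calculation finds a barrier of 75.4 kcal/mol for step 1. Beside it stand a reaction energy of 18.8 kcal/mol for step 1 and, for the way back, a reverse barrier of 56.7 kcal/mol for step 1.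

What does the four-membered ring look like at that point? The optimised structure has lengths of 1.57 Å for N3-C8 and 1.61 Å for C9-C8 and 2.10 Å for C6-N3 at the saddle point of step 1. How much bond stands behind each length? A yardstick has to be named for that: the charges are IAO charges and the bond orders are of Wiberg's kind, in the IAO basis, at B3LYP-D3(BJ)/def2-SVP on the data set's geometries. By it the saddle point shows a bond order of 0.81 for N3-C8 at the saddle point of step 1, a bond order of 0.86 for C9-C8 and a bond order of 0.34 for C6-N3. And the fourth side of the ring, between C6 and C9? It comes with a bond order of 1.04 for C6-C9.

Can a label be carried from this product side into the next entry? That needs a convention, stated openly.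

One atom, one label, from the first structure to the last: that is our bookkeeping. Among like atoms of a molecule the calculations do not say which one carries a label on.

With that said, the second step has `[CH2:9]=[C:6](N)O` and `C=[CH:8][NH:3][CH3:4]` as its reactants. What in these two drawings can change hands? N3 bears H3, and the methyl carbon C4 next to it bears H4. The partner molecule offers the double bond between C6 and C9. Which bonds differ between the sides this time? In step 2 C9-H4 and C6-H3 form and H4-C4 and H3-N3 break.

The product side reads `C=[CH:8][N:3]=[CH2:4]` and `[CH3:9][CH:6](N)O`. In `C=[CH:8][N:3]=[CH2:4]` N3 has no hydrogen and C4 is a methylene carbon; C4-N3 rises to a double bond. In `[CH3:9][CH:6](N)O` C9 has become a methyl carbon, and C6 bears a hydrogen beside its amino and hydroxyl groups; C6-C9 drops to a single bond. Two bonds form and two break, and two molecules remain two. At the saddle point the reacting atoms C9, H4, C4, N3, H3 and C6 form a ring of six atoms.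

What does this twofold hydrogen transfer cost? The computed answer is a barrier of 53.4 kcal/mol for step 2. Set beside it are a reaction energy of 2.2 kcal/mol for step 2 and a reverse barrier of 51.2 kcal/mol for step 2.

Where does each hydrogen stand between its two partners at the saddle point? The six-membered ring has lengths of 1.23 Å for C9-H4 and 1.56 Å for C6-H3 and 1.60 Å for H4-C4 and 1.15 Å for H3-N3 at the saddle point of step 2. Do the bond orders tell what the lengths tell? The forming pair shows a bond order of 0.65 for C9-H4 and a bond order of 0.27 for C6-H3. The breaking pair shows a bond order of 0.30 for H4-C4 and a bond order of 0.63 for H3-N3. And the two skeleton bonds that close the ring? They come with a bond order of 1.29 for C4-N3 and a bond order of 1.21 for C6-C9.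

With both steps told, what does the profile look like when they are laid end to end?

Each step is an entry of its own in the data set; we have joined them: one entry's product side is the next entry's reactant side, and its energies in the two entries agree within 0.05 kcal/mol. Whether a molecule would take this road, the numbers do not say.

On the closing side: this chain ends 21.0 kcal/mol above the starting molecule. For the second saddle point the bookkeeping is spelled out: the saddle point of step 2 lies 72.2 kcal/mol above the starting molecule: the products of step 1 lie 18.8 kcal/mol above the starting molecule, and step 2's barrier of 53.4 kcal/mol comes on top of that. Among all points, the saddle point of step 1, 75.4 kcal/mol above the starting molecule, is the highest point of this chain. With the two barriers side by side: judged by electronic energy, step 1 is the slowest step of this chain: its barrier, 75.4 kcal/mol, is the largest, and it is also the largest rise to any later saddle point.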